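In `[N-:7]=[N+:8]=[O:4].C[C:6](C1CCC1)=[CH2:5]>>C[C@:6]1(C2CCC2)[N:7]=[N:8][O:4][CH2:5]1`, the alkene carbon C6 carries a methyl group and a cyclobutyl group and has no hydrogen, while its partner C5 is a methylene end with two hydrogens. The cyclobutyl group is a saturated ring of four carbons, joined to the alkene through a ring carbon that bears one hydrogen. The other molecule is nitrous oxide, an unbranched chain of three atoms with no substituents: N7 stands at one end with a formal negative charge, N8 in the middle with a formal positive charge, and O4 at the other end, doubly bonded to N8. Two bonds form: O4-C5 joins the oxygen end of the chain to the methylene carbon, and N7-C6 joins the nitrogen end to the substituted carbon. C5-C6 drops to a single bond, O4-N8 drops to a single bond, and the formal charges on N7 and N8 are gone. The product holds a new ring of five atoms, and C6 is now a stereocentre with four different substituents.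

This reaction's class has a card (a summary in numbers, counted over reactions of one class), which rests on 33 reactions of our own computing; each is, as drawn, a 1,3-dipolar cycloaddition of nitrous oxide to an alkene; these reactions all pair nitrous oxide with N-allylmaleimide, or a monosubstituted or 1,1-disubstituted alkene; the card takes, of each reaction, the path that bonds the substituted carbon of the alkene to the nitrogen end of the dipole. All energies here are electronic, at ωB97M-V/def2-TZVP//B3LYP-D3(BJ)/def2-SVP in the gas phase, and a barrier is measured from the separated molecules. The card's barriers have a median of 28.8 kcal/mol; eight of ten lie between 27.2 kcal/mol and 31.8 kcal/mol. Tried on its own members, each left out in turn, the median of the others misses the calculated barrier by 1.6 kcal/mol on the mean; 73% of these estimates lie within two kcal/mol. Estimated from the other members alone, this reaction's barrier is 28.8 kcal/mol. For this reaction the calculation gives a barrier of 29.8 kcal/mol. The range of eight in ten of the card's barriers has this one inside it. By 1.0 kcal/mol the estimate is too low: a miss smaller than the card's mean error, 1.6 kcal/mol. At the saddle point, O4-C5: between 1.97 Å and 2.07 Å in eight of ten of the card's reactions, 2.01 Å by the card's estimate, 2.06 Å in the calculation; N7-C6: between 2.02 Å and 2.07 Å in eight of ten of the card's reactions, 2.05 Å by the card's estimate, 2.04 Å in the calculation.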